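All that the forecaster had was a set of structures and the bonds that change in them: `[CH2:5]=[NH+:6][CH2-:7].O=[N+]([O-])c1ccc(C[C:8]#[CH:9])cc1>>O=[N+]([O-])c1ccc(C[C:8]2=[CH:9][CH2:5][NH:6][CH2:7]2)cc1`. No computed number was in view. As drawn, from left to right, this step is a 1,3-dipolar cycloaddition of an azomethine ylide to an alkyne. Partner A is `[CH2:5]=[NH+:6][CH2-:7]`, which bears C5, N6 and C7, and partner B is `[CH:9]#[C:8]Cc1ccc([N+](=O)[O-])cc1`, which bears C8 and C9.

The drawing alone says a good deal. The chain of C5, N6 and C7 has a double bond between C5 and N6, a formal positive charge on N6 and a formal negative charge on C7. The triple bond joins C8 and C9. C9 is the terminal carbon with one hydrogen, and C8 carries a methylene that leads to a para-nitrophenyl ring. Two bonds must form, C5-C9 and C7-C8, and they close a five-membered ring of C5, N6, C7, C8 and C9. C5-N6 drops to a single bond, and the ring keeps a double bond between C8 and C9.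

The forecaster reasoned that unsubstituted partner A was a very reactive dipole. It argued that a methylene insulated the nitrophenyl group from the triple bond, so that the group would do little to the barrier. The forecaster thought that the main free-energy cost would come from bringing two molecules together and freezing their relative motion. A strongly exothermic closure should reach its transition state early, with both forming bonds long. The two new bonds should differ at that point. The forecaster argued that the terminal carbon C9 carried the larger coefficient of the alkyne, so C5-C9 would be the more advanced bond. The bond C7-C8 to the substituted carbon C8 should trail it.

The computed path comes next. Here the level is ωB97X-D/def2-TZVP//B3LYP-D3(BJ)/def2-SVP in the gas phase, energies are told in free energy (low modes after Grimme, 1 M) and a barrier is measured from the separated molecules, save where something else is named. How high is the climb? The saddle point lies at a 13.4 kcal/mol barrier above the separated molecules, in free energy (low modes after Grimme, 1 M) at ωB97X-D/def2-TZVP//B3LYP-D3(BJ)/def2-SVP in the gas phase. The blind forecast of 19.0 kcal/mol for the barrier in free energy (low modes after Grimme, 1 M) above the separated molecules at ωB97X-D/def2-TZVP//B3LYP-D3(BJ)/def2-SVP in the gas phase came out 5.6 kcal/mol too high. Across the whole step the calculation gives a -70.7 kcal/mol reaction energy between the separate, relaxed molecules of the two sides, in free energy (low modes after Grimme, 1 M) at ωB97X-D/def2-TZVP//B3LYP-D3(BJ)/def2-SVP in the gas phase.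

The optimised saddle point has a single imaginary frequency of 298i cm-1. What does its geometry look like? One of the new contacts is C5-C9 at 2.51 Å at the transition state. The forecast of 2.20 Å for C5-C9 came out 0.31 Å too short. The other is C7-C8 at 2.51 Å. The forecast of 2.35 Å for C7-C8 came out 0.16 Å too short. For scale, the finished ring has C5-C9 at 1.51 Å at the product end of the path and C7-C8 at 1.52 Å. In the motion across the saddle point, of the stretching of the two forming bonds in the imaginary mode, C5-C9 makes up 49%.

What do the partners pay to reach this geometry? Reshaping them has its price: the electronic distortion energy of partner B at B3LYP-D3(BJ)/def2-SVP in the gas phase, 6.2 kcal/mol, is larger than that of partner A, 4.4 kcal/mol. Against this stands an electronic interaction energy of -12.8 kcal/mol between the two distorted partners at the transition state at B3LYP-D3(BJ)/def2-SVP in the gas phase. Among the frontier orbitals, the gap from the HOMO of partner B to the LUMO of partner A at B3LYP-D3(BJ)/def2-SVP, 7.6 eV, is larger than the gap from the HOMO of partner A to the LUMO of partner B at B3LYP-D3(BJ)/def2-SVP, 1.8 eV.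

The electrons come next, and charges are IAO charges and bond orders are Wiberg bond orders in the IAO basis, at B3LYP-D3(BJ)/def2-SVP. Partner A has given up 0.13 e of charge at the transition state, and partner B has taken up 0.13 e of charge at the transition state. The new contacts carry a bond order of 0.21 for C5-C9 at the transition state and a bond order of 0.20 for C7-C8. The old framework stands at a bond order of 1.37 for C5-N6, a bond order of 1.36 for N6-C7 and a bond order of 2.65 for C9-C8. How far has the step come at the saddle point? The two forming bonds have made 20% of their change in bond order on average. The blind forecast that the transition state would be early holds: this is an early transition state.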